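Student: If somebody sees only the drawn structures of this hydrogen shift, how close can they come to the barrier and to the geometry of the transition state?

Tutor: Let us begin with what the forecaster had in hand. It saw the reactant `[CH2:6]=[C:1](/[CH:9]=[CH:4]\[CH3:3])c1cccc([N+](=O)[O-])c1` and the product `C=C/C=C(\C)c1cccc([N+](=O)[O-])c1`, the list of bonds that change, and the method that was going to be used. It saw no energy, no length and no bond order.

Now read the structures yourself. H3 sits on the methyl carbon C3. C3 is joined to C4, C4 to C9, C9 to C1, and C1 carries both the nitrophenyl ring and the methylene carbon C6. In the step H3-C3 breaks and H3-C6 forms. C3-C4 rises to a double bond, C4-C9 drops to a single bond, C9-C1 rises to a double bond, and C1-C6 drops to a single bond. The nitro group stands meta to the carbon of the ring that holds C1.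

From this the forecaster reasoned that the hydrogen passes from one end of the chain to the other in a cyclic arrangement, partly bonded to both carbons. It thought that no separation of charge would be needed, so the substituents should count for little. The forecaster judged that the meta nitro group would hardly reach the reacting chain. It expected the two sides to lie close in energy, and it argued that a hydrogen leaving a plain methyl group should face a high barrier. With the two sides so alike, the forecaster pictured the hydrogen about midway between the two carbons, and both partial bonds were expected to be stretched by nearly equal amounts. The forming bond might be a touch the shorter of the two, the forecaster thought.

Now to the calculation, geometry to begin with. The optimised saddle point has an H3-C6 distance of 1.43 Å at the transition state. On that forming bond, the forecast of 1.40 Å for H3-C6 came out 0.03 Å too short, which counts as a hit. For the bond that is being given up, the same structure shows an H3-C3 distance of 1.43 Å. The forecast of 1.42 Å for H3-C3 came out 0.01 Å too short, which counts as a hit.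

The next question is how high the saddle point lies. A word on conventions: the level is ωB97M-V/def2-TZVP//B3LYP-D3(BJ)/def2-SVP in the gas phase and the energies are given in electronic energy, unless something else is named; a barrier is counted from the reactant at its lowest located minimum. The climb comes out as a barrier of 36.8 kcal/mol in electronic energy above the reactant at its lowest located minimum at ωB97M-V/def2-TZVP//B3LYP-D3(BJ)/def2-SVP in the gas phase. Set against this number, the blind forecast of 35.0 kcal/mol for the barrier in electronic energy above the reactant at its lowest located minimum at ωB97M-V/def2-TZVP//B3LYP-D3(BJ)/def2-SVP in the gas phase came out 1.8 kcal/mol too low, which counts as a hit.

What remains is where along the change the saddle point stands. Here the charges are IAO charges and the bond orders are of Wiberg's kind, in the IAO basis, at B3LYP-D3(BJ)/def2-SVP. Counted in this way, H3-C6 has covered 49% of the way to its product bond order at the transition state, and H3-C3 has covered 52% of the way to its product bond order. As for the look of the transition state, the blind forecast that the transition state would be central holds: this is a central transition state.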